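`[CH2:6]=[N+:8]=[N-:7].CC(C)O[C:5]1=[CH:1]CCC1`

Two bonds have to be made here, C6-C5 and N7-C1, and the reaction as drawn is `[CH2:6]=[N+:8]=[N-:7].CC(C)O[C:5]1=[CH:1]CCC1>>CC(C)O[C@@:5]12CCC[C@@H:1]1[N:7]=[N:8][CH2:6]2`. No bond is drawn as lost altogether. C5-C1 drops to a single bond in the same step, and C6-N8 drops to a single bond as well.

As drawn, from left to right, this step is a 1,3-dipolar cycloaddition of a diazo compound to an alkene.

Take the partners in turn. In `[CH2:6]=[N+:8]=[N-:7]` the carbon C6 carries two hydrogens and is joined to N8, the central nitrogen with the positive formal charge, and N8 is joined to the terminal N7 with the negative formal charge. In `CC(C)O[C:5]1=[CH:1]CCC1` the double bond between C5 and C1 lies in a ring of five carbons. C5 carries the isopropoxy group through its oxygen, and C1 carries one hydrogen.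

The drawn result is `CC(C)O[C@@:5]12CCC[C@@H:1]1[N:7]=[N:8][CH2:6]2`. Here C5 is joined to C6 and C1 is joined to N7, while N7 and N8 are drawn with a double bond between them. A new ring of five atoms has closed. It holds both atoms of the old double bond, C5 and C1, and all three atoms of the other partner, C6, N8 and N7. It shares the edge between C5 and C1 with the old ring of five carbons, and the isopropoxy group stays on C5.

From here on the calculation comes in. Energies are given in electronic energy at B3LYP-D3(BJ)/def2-SVP in the gas phase and a barrier is counted from the complex of the two partners, unless something else is named. For the bonds, by bond order is meant the Wiberg bond order in the IAO basis, by charge the IAO charge.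

The eye goes to C6 and C5, and to N7 and C1. What do these four atoms show near the start of the stretch in which the bonds change?

Once 4% of the stretch of the path in which the bonds change lies behind, the electronic energy at B3LYP-D3(BJ)/def2-SVP in the gas phase has come to 14.8 kcal/mol above the complex of the two partners; C6-C5 measures 2.58 Å (bond order 0.07), N7-C1 measures 2.56 Å (0.06).

C6-C5 and N7-C1 stay the bonds to watch on the climb. Where does the transition state lie?

The transition state is reached at 36% of the stretch of the path in which the bonds change.

How high is that saddle point?

The calculation gives a barrier of 24.7 kcal/mol above the complex of the two partners, in electronic energy at B3LYP-D3(BJ)/def2-SVP in the gas phase. Beside it stands a barrier of 26.8 kcal/mol above the complex of the two partners, in electronic energy at ωB97M-V/def2-TZVP//B3LYP-D3(BJ)/def2-SVP in the gas phase.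

How far have the two new bonds come at the saddle point, counted as a pair?

The two forming bonds have made 34% of their change in bond order at the transition state, on average: by that measure (under 40% early, over 60% late) it is early; where it lies on the way, in per cent of the stretch, is another measure. The path has a single stage.

Beyond the saddle point the atoms to look at are again C6 and C5, and N7 and C1.

Once 49% of the stretch of the path in which the bonds change lies behind, the electronic energy at B3LYP-D3(BJ)/def2-SVP in the gas phase has come to 22.3 kcal/mol above the complex of the two partners; C6-C5 measures 2.07 Å (bond order 0.54), N7-C1 measures 2.17 Å (0.47).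

The path goes on beyond the point at 49% of that stretch: the energy there is still 43.1 kcal/mol above the minimum at the product end of the path. The computed step carries a reaction energy of -20.8 kcal/mol between the minima at the two ends of the path, in electronic energy at B3LYP-D3(BJ)/def2-SVP in the gas phase. With the geometries unchanged, a better level, ωB97M-V/def2-TZVP, gives this step a reaction energy of -28.5 kcal/mol.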